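`C[Si](C)(C)[N:4]=[N+:8]=[N-:1].C[C:6]#[CH:5]`

Five atoms carry all the change here: N4, N8 and N1 of the azide, and C5 and C6 of the alkyne, and at the saddle point these reacting atoms form a ring of five. The azide is `C[Si](C)(C)[N:4]=[N+:8]=[N-:1]`, with the trimethylsilyl group on N4 and the formal negative charge on the terminal N1. The alkyne is `C[C:6]#[CH:5]`, where C5 bears the hydrogen and C6 bears the methyl group. To reach `C[Si](C)(C)[n:4]1[n:8][n:1][c:6](C)[cH:5]1`, N4-C5 forms and N1-C6 forms. That places the silyl group on the nitrogen next to the ring carbon with the hydrogen, and the methyl group on the carbon next to N1.

As a chemist who wants to use such a number, I ask plain things. How high is the climb from the two free molecules to that saddle point? How does the value come out when the same structures are handed to another method? A word on conventions comes before any energy: what follows is electronic energy at B3LYP-D3(BJ)/def2-SVP in the gas phase wherever nothing else is named, with each barrier counted from the separated molecules.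

The geometries of the saddle point and of the minima on both sides were found at B3LYP-D3(BJ)/def2-SVP, and every other level named below is an energy evaluation on those structures. At the geometry's own level the calculation finds a barrier of 17.9 kcal/mol in electronic energy above the separated molecules at B3LYP-D3(BJ)/def2-SVP in the gas phase. The product side comes with a reaction energy of -66.1 kcal/mol in electronic energy between the separate, relaxed molecules of the two sides at B3LYP-D3(BJ)/def2-SVP in the gas phase.

Next the method changes while the basis set stays as it was. For the climb this yields a barrier of 17.8 kcal/mol in electronic energy above the separated molecules at PBE0-D3(BJ)/def2-SVP//B3LYP-D3(BJ)/def2-SVP in the gas phase. Set against the starting level, going from B3LYP-D3(BJ)/def2-SVP to PBE0-D3(BJ)/def2-SVP//B3LYP-D3(BJ)/def2-SVP, in electronic energy in the gas phase, moves the barrier, counted from the separated molecules, by 0.1 kcal/mol, which counts as about the same. For the whole reaction the computed value is a reaction energy of -74.8 kcal/mol in electronic energy between the separate, relaxed molecules of the two sides at PBE0-D3(BJ)/def2-SVP//B3LYP-D3(BJ)/def2-SVP in the gas phase.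

Then comes the other basis set. Here the saddle point stands at a barrier of 20.6 kcal/mol in electronic energy above the separated molecules at PBE0-D3(BJ)/def2-TZVP//B3LYP-D3(BJ)/def2-SVP in the gas phase, and the triazole is reached with a reaction energy of -68.8 kcal/mol in electronic energy between the separate, relaxed molecules of the two sides at PBE0-D3(BJ)/def2-TZVP//B3LYP-D3(BJ)/def2-SVP in the gas phase. As for the difference from the geometry's own level, going from B3LYP-D3(BJ)/def2-SVP to PBE0-D3(BJ)/def2-TZVP//B3LYP-D3(BJ)/def2-SVP, in electronic energy in the gas phase, raises the barrier, counted from the separated molecules, by 2.7 kcal/mol.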